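`N#CC[N+:6]([B-:5](F)(F)[CH2:2][CH:8]=[CH2:1])=[CH2:7]`

Let's begin with the ring. At the saddle point of this step, six reacting atoms lie in a ring, C1, C8, C2, B5, N6 and C7, and its shape is a boat. Now you need the reaction as drawn: `N#CC[N+:6]([B-:5](F)(F)[CH2:2][CH:8]=[CH2:1])=[CH2:7]>>N#CC[N:6]([B:5](F)F)[CH2:7][CH2:1][CH:8]=[CH2:2]`. As drawn, from left to right, this step is a transfer of the allyl group from boron to the imine carbon within the adduct of an allylborane with an imine, over a ring of six, giving an aminoborane.

Read the left side with me. What is bonded to what? The boron atom B5 carries two fluorines, the nitrogen N6 and the carbon C2, and it bears the formal negative charge. N6 bears the formal positive charge, holds the cyanomethyl group and is doubly bonded to C7. From C2 the chain goes on to C8, and C8 is doubly bonded to C1. Which bonds must change to reach the right side? C1-C7 forms, and C2-B5 breaks. C8-C2 rises to a double bond, C1-C8 drops to a single bond, and N6-C7 drops to a single bond.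

Where do the geometries come from? The saddle point and the minima on both sides were optimised at B3LYP-D3(BJ)/def2-SVP, and every other level you meet below is a single point on those geometries. Two questions stay open for you: how high is the barrier, and how far does that number differ from level to level? The level is B3LYP-D3(BJ)/def2-SVP in the gas phase, the energies are given in electronic energy and a barrier is counted from the reactant at its lowest located minimum, unless something else is named.

Take the shifts before the barriers themselves. With a change of basis set alone, from B3LYP-D3(BJ)/def2-SVP to B3LYP-D3(BJ)/6-31G(d)//B3LYP-D3(BJ)/def2-SVP the barrier, counted from the reactant at its lowest located minimum, moves by 0.7 kcal/mol: the two values count as about the same; both barriers are in electronic energy in the gas phase. Now take a different functional on the original basis set, and from B3LYP-D3(BJ)/def2-SVP to PBE0-D3(BJ)/def2-SVP//B3LYP-D3(BJ)/def2-SVP the barrier, counted from the reactant at its lowest located minimum, falls by 1.3 kcal/mol; both barriers are in electronic energy in the gas phase. Try a third functional on that basis set, and from B3LYP-D3(BJ)/def2-SVP to ωB97X-D/def2-SVP//B3LYP-D3(BJ)/def2-SVP the barrier, counted from the reactant at its lowest located minimum, rises by 2.9 kcal/mol; both barriers are in electronic energy in the gas phase.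

And the barriers themselves, in that same order? On the geometries optimised at B3LYP-D3(BJ)/def2-SVP, the saddle point's and those of the minima on both sides, the barrier in electronic energy above the reactant at its lowest located minimum in the gas phase comes to 10.3 kcal/mol at B3LYP-D3(BJ)/def2-SVP, 9.6 kcal/mol at B3LYP-D3(BJ)/6-31G(d), 9.0 kcal/mol at PBE0-D3(BJ)/def2-SVP and 13.2 kcal/mol at ωB97X-D/def2-SVP.

What about the other end of the path? On the right side, C7 is bonded to C1, C8 is doubly bonded to C2, and B5 holds two fluorines and N6. The step from reactant to product comes with a reaction energy of -28.2 kcal/mol at B3LYP-D3(BJ)/def2-SVP in the gas phase, in electronic energy, between the reactant and the product, each at its lowest located minimum. The change of basis set brings a reaction energy of -29.1 kcal/mol at B3LYP-D3(BJ)/6-31G(d)//B3LYP-D3(BJ)/def2-SVP in the gas phase, in electronic energy, between the reactant and the product, each at its lowest located minimum. With the second functional you have a reaction energy of -29.5 kcal/mol at PBE0-D3(BJ)/def2-SVP//B3LYP-D3(BJ)/def2-SVP in the gas phase, in electronic energy, between the reactant and the product, each at its lowest located minimum. The third functional gives a reaction energy of -30.4 kcal/mol at ωB97X-D/def2-SVP//B3LYP-D3(BJ)/def2-SVP in the gas phase, in electronic energy, between the reactant and the product, each at its lowest located minimum.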